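The question is which bonds change in `C=CC[N+:7](=[CH2:9])[O-:1].C[C:2]([N+](=O)[O-])=[CH2:4]>>C=CC[N:7]1[CH2:9][CH2:4][C@:2](C)([N+](=O)[O-])[O:1]1` and how high the barrier of this step lies. In `C=CC[N+:7](=[CH2:9])[O-:1]` the methylene carbon C9 is doubly bonded to N7, and N7 carries the allyl group, a formal positive charge and O1, which bears a formal negative charge. In `C[C:2]([N+](=O)[O-])=[CH2:4]` the double bond joins the methylene end C4 to C2, and C2 carries a methyl group and a nitro group, whose nitrogen is bonded directly to C2. As drawn, from left to right, this step is a 1,3-dipolar cycloaddition of a nitrone to an alkene.

The nitrone brings three reacting atoms in a row, C9, N7 and O1, and the alkene brings two, C4 and C2. Two bonds form. C9-C4 forms between the two methylene ends, and O1-C2 forms between the nitrone oxygen and the carbon that bears the methyl and nitro groups. C9-N7 drops to a single bond, and C4-C2 drops to a single bond. At the transition state the reacting atoms form a ring of five atoms, and its shape is endo. The product `C=CC[N:7]1[CH2:9][CH2:4][C@:2](C)([N+](=O)[O-])[O:1]1` holds a new five-membered ring of N7, C9, C4, C2 and O1. N7 and O1 carry no formal charge in it. N7 now bears the allyl group as a neutral ring nitrogen, and C2 now bears the methyl group, the nitro group, O1 and C4, which makes it a stereocentre. The allyl double bond and the nitro group stand unchanged across the arrow.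

Gas phase, electronic energies, barriers from the complex of the two partners; the geometries come from B3LYP-D3(BJ)/def2-SVP. Counted from the separated molecules this step's barrier at B3LYP-D3(BJ)/def2-SVP is negative, -1.6 kcal/mol: the two first bind to a complex 11.3 kcal/mol below them, and the saddle point still lies below where they started; so the barriers here count from that complex. The depth of the complex is no sharp number here: in a double-zeta basis close partners borrow each other's basis functions, and that lowers both the complex and the transition state by a few kcal/mol against the separated molecules. From B3LYP-D3(BJ)/def2-SVP to ωB97M-V/def2-TZVP this step's barrier goes from 9.7 kcal/mol to 13.6 kcal/mol: by +3.9 kcal/mol. That move has a median of +2.8 kcal/mol in its class (386 steps computed alike) and runs from +1.4 kcal/mol to +4.1 kcal/mol in eight of ten: this step lies inside that span. For a next step of this class computed alike: add the class's median to the barrier at B3LYP-D3(BJ)/def2-SVP and allow for 1.4 kcal/mol: in eight of ten or more of these steps the sum lay that near the barrier at ωB97M-V/def2-TZVP. This step's own sum, 12.5 kcal/mol, misses its barrier at ωB97M-V/def2-TZVP by 1.1 kcal/mol: within the allowance; taken as it is, the barrier at B3LYP-D3(BJ)/def2-SVP misses that at ωB97M-V/def2-TZVP by 3.9 kcal/mol; this step is one of the 386 steps counted.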